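The bonds to make and break are all in this drawing, `CC(C)(CC#N)[C:6]#[CH:4].C1CO[BH:9]O1>>CC(C)(CC#N)/[CH:6]=[CH:4]/[B:9]1OCCO1`: C4-B9 and C6-H9 form, and B9-H9 breaks. The step drawn here, read from left to right, is a hydroboration of an alkyne by a free monomeric borane, boron and hydrogen adding to one side over four centres. What do you have on the left? One molecule is a terminal alkyne. C4 is its end carbon and carries one hydrogen. C6 is joined to C4 by the triple bond and carries a carbon with two methyl groups and a methylene group, and that methylene group ends in the cyano group. The other molecule is the borane, a five-membered ring of boron, two oxygens and two methylene carbons. What sits on the boron? B9 is bonded to both ring oxygens and to H9. And the product? C4-C6, triple on the left, is a double bond on the right. C4 bears B9 beside its own hydrogen, and C6 bears the former H9 beside the carbon with the two methyl groups. Across that double bond, as you can see from the drawing, B9 and that carbon stand trans. On geometries from B3LYP-D3(BJ)/def2-SVP throughout: electronic energies in the gas phase, with barriers from the separated molecules. The barrier of this step: 30.0 kcal/mol at B3LYP-D3(BJ)/def2-SVP; 34.9 kcal/mol at B3LYP-D3(BJ)/def2-TZVP; the move, +4.9 kcal/mol. The moves of 126 steps computed alike in its class have the median +4.9 kcal/mol; eight of ten are found in the span from +3.5 kcal/mol to +6.2 kcal/mol: this step lies inside that span. For a next step computed alike, put the B3LYP-D3(BJ)/def2-TZVP barrier at the B3LYP-D3(BJ)/def2-SVP barrier plus the class's median, allowance 1.4 kcal/mol: of the steps counted, eight of ten or more bear that out. If nothing is added, this step's barrier at B3LYP-D3(BJ)/def2-SVP is 4.9 kcal/mol off the one at B3LYP-D3(BJ)/def2-TZVP; the class's median added gives a sum of 34.9 kcal/mol, 0.0 kcal/mol away: within the allowance. None of the 126 steps counted is this step.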